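The bonds to make stand in `Br[C:4]#[N+:2][O-:1].COC(=O)C1=CC(=O)[CH:5]=[CH:6]C1=O>>COC(=O)C1=CC(=O)[C@@H:5]2[C:4](Br)=[N:2][O:1][C@@H:6]2C1=O`: C4-C5 forms between the carbon end of the first reactant and one alkene carbon of the second, and O1-C6 forms between the oxygen end of the first reactant and the other alkene carbon. The first reactant is bromonitrile oxide: C4 carries the bromine and a triple bond to N2, N2 carries a formal positive charge and a single bond to O1, and O1 carries a formal negative charge. The second reactant is the methyl ester of a para-benzoquinone carboxylic acid, a six-membered carbon ring with two ketone groups opposite each other and two ring double bonds. C5 and C6 are the ends of the ring double bond that carries hydrogens alone; the other ring double bond has the ester group on one of its carbons. Each of C5 and C6 stands next to one ketone carbon, and the ketone carbon next to C6 is bonded to the ring carbon that bears the ester group. In the same step, C5-C6 drops to a single bond and C4-N2 drops to a double bond. The product holds a new ring of five atoms. In it C4 now bears the bromine, N2 and O1 bear no formal charge, and C5 and C6 bear one hydrogen each. For this reaction's class there is a card (the numbers of one class's reactions, counted together), made from 35 reactions that we computed ourselves; as drawn, each is a 1,3-dipolar cycloaddition of a nitrile oxide to an alkene; they all pair a nitrile oxide with a 2-substituted 1,4-benzoquinone; in all they have 14 to 18 non-hydrogen atoms. The level is ωB97M-V/def2-TZVP//B3LYP-D3(BJ)/def2-SVP in the gas phase, the energies are electronic, and a barrier counts from the separated molecules. 8.8 kcal/mol is the card's median barrier, and 6.0 kcal/mol to 11.1 kcal/mol holds eight of ten of its barriers. On its own members, one left out at a time, the card's estimate errs by 1.9 kcal/mol on the mean and stays within two kcal/mol for 57% of them. The other members' median gives this reaction 8.8 kcal/mol. 6.6 kcal/mol is the barrier from this reaction's own calculation. That lies inside the span of the card's middle eight tenths. The estimate came out 2.2 kcal/mol too high, a miss about as large as the card's mean error of 1.9 kcal/mol. At the saddle point, for C4-C5 eight of ten of the card's reactions have 2.09 Å to 2.20 Å, the card estimates 2.14 Å, and the calculation gives 2.22 Å; for O1-C6 eight of ten of the card's reactions have 2.16 Å to 2.37 Å, the card estimates 2.26 Å, and the calculation gives 2.31 Å.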